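`c1cc([C:3]#[C:1][CH2:2][S:7][CH:4]=[CH2:8])co1`

Look with me at what sits on the reacting atoms. C3 is an alkyne carbon that carries the five-membered oxygen ring, and it is triply bonded to C1. C1 is joined to the methylene carbon C2, and C2 holds the sulfur S7. S7 also bears a vinyl group, with C4 bonded to sulfur and C8 as its methylene end. Here is the step as drawn: `c1cc([C:3]#[C:1][CH2:2][S:7][CH:4]=[CH2:8])co1>>c1cc([C:3]([CH2:8][CH:4]=[S:7])=[C:1]=[CH2:2])co1`.

What must change? C8-C3 forms and S7-C2 breaks. C4-S7 rises to a double bond, and C8-C4 drops to a single bond. C2-C1 gains double-bond character, and the triple bond C1-C3 gives way to a double bond.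

The step drawn here, read from left to right, is a propargyl Claisen-type [3,3]-sigmatropic rearrangement to an allene.

At the saddle point the reacting atoms form a ring of six atoms. That saddle point and the minima on both sides were optimised at B3LYP-D3(BJ)/def2-SVP, and every other level here is a single point on those geometries. How high is the barrier, and how far does the number differ from level to level? Before we answer, note the convention: energies are given in electronic energy at B3LYP-D3(BJ)/def2-SVP in the gas phase and a barrier is counted from the reactant at its lowest located minimum, unless something else is named.

For the geometry's own level, the calculation gives a barrier that comes to 22.8 kcal/mol in electronic energy above the reactant at its lowest located minimum at B3LYP-D3(BJ)/def2-SVP in the gas phase and a -7.9 kcal/mol reaction energy in electronic energy between the reactant and the product, each at its lowest located minimum at B3LYP-D3(BJ)/def2-SVP in the gas phase.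

Begin with the neighbour in name. The single point there has a barrier that comes to 23.9 kcal/mol in electronic energy above the reactant at its lowest located minimum at B3LYP/6-31G(d)//B3LYP-D3(BJ)/def2-SVP in the gas phase, alongside a -6.7 kcal/mol reaction energy in electronic energy between the reactant and the product, each at its lowest located minimum at B3LYP/6-31G(d)//B3LYP-D3(BJ)/def2-SVP in the gas phase. How far is that from our starting value? From B3LYP-D3(BJ)/def2-SVP to B3LYP/6-31G(d)//B3LYP-D3(BJ)/def2-SVP the barrier, counted from the reactant at its lowest located minimum, rises by 1.1 kcal/mol; both barriers are in electronic energy in the gas phase.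

Next comes another functional, on the basis set of the geometry's own level. This single point carries a barrier that comes to 24.2 kcal/mol in electronic energy above the reactant at its lowest located minimum at PBE0-D3(BJ)/def2-SVP//B3LYP-D3(BJ)/def2-SVP in the gas phase, with a -8.1 kcal/mol reaction energy in electronic energy between the reactant and the product, each at its lowest located minimum at PBE0-D3(BJ)/def2-SVP//B3LYP-D3(BJ)/def2-SVP in the gas phase. And the shift? From B3LYP-D3(BJ)/def2-SVP to PBE0-D3(BJ)/def2-SVP//B3LYP-D3(BJ)/def2-SVP the barrier, counted from the reactant at its lowest located minimum, rises by 1.4 kcal/mol; both barriers are in electronic energy in the gas phase.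

Now keep that functional and change the basis set. Here you find a barrier that comes to 25.0 kcal/mol in electronic energy above the reactant at its lowest located minimum at PBE0-D3(BJ)/def2-TZVP//B3LYP-D3(BJ)/def2-SVP in the gas phase, beside a -5.0 kcal/mol reaction energy in electronic energy between the reactant and the product, each at its lowest located minimum at PBE0-D3(BJ)/def2-TZVP//B3LYP-D3(BJ)/def2-SVP in the gas phase. What is the shift this time? From B3LYP-D3(BJ)/def2-SVP to PBE0-D3(BJ)/def2-TZVP//B3LYP-D3(BJ)/def2-SVP the barrier, counted from the reactant at its lowest located minimum, rises by 2.2 kcal/mol; both barriers are in electronic energy in the gas phase.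

Two further functionals remain. The first of them brings a barrier that comes to 25.5 kcal/mol in electronic energy above the reactant at its lowest located minimum at M06-2X/6-31G(d)//B3LYP-D3(BJ)/def2-SVP in the gas phase, together with a -6.8 kcal/mol reaction energy in electronic energy between the reactant and the product, each at its lowest located minimum at M06-2X/6-31G(d)//B3LYP-D3(BJ)/def2-SVP in the gas phase. Measured from our starting value, from B3LYP-D3(BJ)/def2-SVP to M06-2X/6-31G(d)//B3LYP-D3(BJ)/def2-SVP the barrier, counted from the reactant at its lowest located minimum, rises by 2.7 kcal/mol; both barriers are in electronic energy in the gas phase.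

What about the final single point? It yields a barrier that comes to 28.5 kcal/mol in electronic energy above the reactant at its lowest located minimum at ωB97X-D/6-311+G(d,p)//B3LYP-D3(BJ)/def2-SVP in the gas phase, and with it a -6.9 kcal/mol reaction energy in electronic energy between the reactant and the product, each at its lowest located minimum at ωB97X-D/6-311+G(d,p)//B3LYP-D3(BJ)/def2-SVP in the gas phase. One shift remains for you: from B3LYP-D3(BJ)/def2-SVP to ωB97X-D/6-311+G(d,p)//B3LYP-D3(BJ)/def2-SVP the barrier, counted from the reactant at its lowest located minimum, rises by 5.7 kcal/mol; both barriers are in electronic energy in the gas phase.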